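`Fc1ccccc1[C@H:1]1[CH:7]=[CH:4][CH2:8][N:6]=[N:5]1`

A fluorophenyl group sits on C1 of the ring in `Fc1ccccc1[C@H:1]1[CH:7]=[CH:4][CH2:8][N:6]=[N:5]1>>Fc1ccccc1/[CH:1]=[CH:7]\[CH:4]=[CH2:8].[N:6]#[N:5]`, with its fluorine on the benzene carbon adjacent to the one that carries C1. The step drawn here, read from left to right, is a retro-Diels-Alder loss of dinitrogen from a 3,6-dihydropyridazine to a diene.

The reactant holds a six-membered ring of four carbons and two nitrogens, read around as C1, C7, C4, C8, N6, N5. C1 bears one hydrogen and the aryl group and has single bonds to C7 and N5; it is the one stereocentre of the molecule, drawn with a defined configuration. C7 carries one hydrogen and is double-bonded to C4, which also carries one hydrogen. C8 is a methylene group between C4 and N6 and bears no substituent. N5 and N6 are joined by a double bond and carry no hydrogen, and this nitrogen pair links the aryl-bearing carbon to the methylene carbon. The fluorine and the rest of the aryl group stand outside the set of reacting atoms.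

Two bonds break, C1-N5 and C8-N6, both of them carbon-nitrogen single bonds on either side of the nitrogen pair. N6-N5 rises to a triple bond, and that pair leaves as dinitrogen. Among the four carbons, C1-C7 rises to a double bond, C4-C8 rises to a double bond, and C7-C4 drops to a single bond. The other product is an open-chain diene: C1 now bears the aryl group and one hydrogen and is no longer a stereocentre, the aryl group and C4 are drawn cis across C1-C7, and C8 is a terminal methylene end.

Geometries from B3LYP-D3(BJ)/def2-SVP; on them electronic energies in the gas phase, barriers from the reactant at its lowest located minimum. From B3LYP-D3(BJ)/def2-SVP to B3LYP-D3(BJ)/def2-TZVP this step's barrier goes from 9.8 kcal/mol to 8.8 kcal/mol: by -1.0 kcal/mol. Its class, 326 steps computed alike, has a median of -1.7 kcal/mol for that change, with eight of ten from -2.0 kcal/mol to -1.2 kcal/mol: this step lies over the upper end of that span. For a next step of this class computed alike: add the class's median to the barrier at B3LYP-D3(BJ)/def2-SVP and allow for 0.5 kcal/mol: so near the sum came to the barrier at B3LYP-D3(BJ)/def2-TZVP in eight of ten or more of these steps. Tried on this step: 8.1 kcal/mol expected, 8.8 kcal/mol found at B3LYP-D3(BJ)/def2-TZVP: off by 0.7 kcal/mol, outside the allowance.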